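`CO[c:1]1[cH:7][cH:8]o[cH:2]1.c1cncc(C[CH:4]=[O:3])c1`

I look at the groups first. A methoxy group sits on C1 of the furan, and C2 stands right next to it. C2 and C8 both carry the ring oxygen. C7 links C1 to C8. On the other molecule, C4 carries the carbonyl oxygen O3, one hydrogen and a methylene link to a pyridine ring. I write the step down as drawn: `CO[c:1]1[cH:7][cH:8]o[cH:2]1.c1cncc(C[CH:4]=[O:3])c1>>CO[C:1]1=[CH:7][C@@H:8]2O[C@H:2]1[O:3][C@H:4]2Cc1cccnc1`.

As drawn, from left to right, this step is a hetero-Diels-Alder reaction of a diene with a heterodienophile.

I commit to the bonds. Two bonds form: C8-C4 and C2-O3. C4-O3 drops to a single bond. C8-C7 and C1-C2 drop to single bonds. C7-C1 rises to a double bond. The transition state is exo, and its reacting atoms form a ring of six atoms.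

How hard should this be? The forecaster reasoned that a carbonyl would be a weak two-atom partner. It reasoned that the furan would have to give up its ring stabilisation. It also reasoned that the pyridylmethyl group would do little to activate the carbonyl. For the energy of the step, the forecaster reasoned that the strong carbonyl double bond and the lost ring stabilisation would nearly cancel the gain from the two new single bonds. The enol ether and the acetal of the product should then tip the step slightly downhill.

Now I need a convention. What follows is electronic energy at ωB97M-V/def2-TZVP on geometries from B3LYP-D3(BJ)/def2-SVP in the gas phase, with each barrier counted from the separated molecules, wherever nothing else is named. The calculation places the saddle point at a barrier of 23.7 kcal/mol above the separated molecules, in electronic energy at ωB97M-V/def2-TZVP//B3LYP-D3(BJ)/def2-SVP in the gas phase. On this saddle point, the blind forecast of 27.0 kcal/mol for the barrier in electronic energy above the separated molecules at ωB97M-V/def2-TZVP//B3LYP-D3(BJ)/def2-SVP in the gas phase proved 3.3 kcal/mol too high.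

I go through the kinds of energy in turn. Vibrations enter with a barrier of 25.6 kcal/mol above the separated molecules, in electronic energy with zero-point energy at ωB97M-V/def2-TZVP//B3LYP-D3(BJ)/def2-SVP in the gas phase. Next in the chain stands a barrier of 24.8 kcal/mol above the separated molecules, in enthalpy at ωB97M-V/def2-TZVP//B3LYP-D3(BJ)/def2-SVP in the gas phase. I move on to a barrier of 39.2 kcal/mol above the separated molecules, in free energy (harmonic, 1 atm) at ωB97M-V/def2-TZVP//B3LYP-D3(BJ)/def2-SVP in the gas phase. The treatment of low modes after Grimme puts each vibration's entropy between that of a harmonic oscillator and that of a free rotor, closer to the rotor the softer the vibration, while zero-point energy and enthalpy stay harmonic. That treatment yields a barrier of 40.1 kcal/mol above the separated molecules, in free energy (low modes after Grimme, 1 atm) at ωB97M-V/def2-TZVP//B3LYP-D3(BJ)/def2-SVP in the gas phase. The standard state is the last switch. Its change gives a barrier of 37.3 kcal/mol above the separated molecules, in free energy (harmonic, 1 M) at ωB97M-V/def2-TZVP//B3LYP-D3(BJ)/def2-SVP in the gas phase. With both changes in place I arrive at a barrier of 38.2 kcal/mol above the separated molecules, in free energy (low modes after Grimme, 1 M) at ωB97M-V/def2-TZVP//B3LYP-D3(BJ)/def2-SVP in the gas phase.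

Now the starting point. So far I counted from the separated molecules. The partners can also start as a complex. From there the saddle point stands at a barrier of 30.6 kcal/mol above the complex of the two partners, in electronic energy at ωB97M-V/def2-TZVP//B3LYP-D3(BJ)/def2-SVP in the gas phase. With the same start I read a barrier of 33.9 kcal/mol above the complex of the two partners, in free energy (harmonic, 1 atm) at ωB97M-V/def2-TZVP//B3LYP-D3(BJ)/def2-SVP in the gas phase. The low-mode treatment brings a barrier of 33.3 kcal/mol above the complex of the two partners, in free energy (low modes after Grimme, 1 atm) at ωB97M-V/def2-TZVP//B3LYP-D3(BJ)/def2-SVP in the gas phase.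

I check the gap between the two starting points where the geometries were made. Counted from the complex of the two partners the barrier in electronic energy at B3LYP-D3(BJ)/def2-SVP in the gas phase is 9.7 kcal/mol higher than counted from the separated molecules. One caution: in a basis of this size each partner borrows the other's basis functions once the two are close, which lowers the complex and the transition state by a few kcal/mol against the separated molecules (basis-set superposition).

Now I go to the end of the step. The two sides show a reaction energy of -5.3 kcal/mol between the separate, relaxed molecules of the two sides, in electronic energy at ωB97M-V/def2-TZVP//B3LYP-D3(BJ)/def2-SVP in the gas phase. The blind forecast of -4.0 kcal/mol for the reaction energy in electronic energy between the separate, relaxed molecules of the two sides at ωB97M-V/def2-TZVP//B3LYP-D3(BJ)/def2-SVP in the gas phase proved 1.3 kcal/mol too high, which counts as a hit. The path shows a reaction energy of 5.9 kcal/mol between the minima at the two ends of the path, in electronic energy at ωB97M-V/def2-TZVP//B3LYP-D3(BJ)/def2-SVP in the gas phase. The same path has a reaction energy of 12.4 kcal/mol between the minima at the two ends of the path, in electronic energy at B3LYP-D3(BJ)/def2-SVP in the gas phase.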